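`C/[CH:7]=[CH:1]/[CH2:2][B-:3](F)(F)[N+:6](C1CC1)=[CH2:8]>>C[C@H:7]([CH2:8][N:6](C1CC1)[B:3](F)F)[CH:1]=[CH2:2]`

`C[N+:6](=[CH2:8])[B-:3](F)(F)[CH2:2]/[CH:1]=[CH:7]/C>>C[N:6]([CH2:8][C@@H:7](C)[CH:1]=[CH2:2])[B:3](F)F`

As drawn, from left to right, either reaction is a transfer of the allyl group from boron to the imine carbon within the adduct of an allylborane with an imine, over a ring of six, giving an aminoborane.

The single change between the two structures is the group on N6: a cyclopropyl ring in the cyclopropyl member, a methyl group in the methyl member. Each reactant is one molecule with a formal positive charge on N6 and a formal negative charge on B3. B3 carries two fluorines and is bonded to N6 and to C2, the methylene end of a chain of four carbons. That chain has its double bond between C1 and C7, and C7 carries a methyl group. N6 is doubly bonded to C8, a methylene carbon. In both members C7-C8 forms and C2-B3 breaks in the same step. C1-C2 rises to a double bond, while C7-C1 and N6-C8 each drop to a single bond. The ring of six reacting atoms runs through C1, C2, B3, N6, C8 and C7. The changed group is attached directly to N6, a member of that ring, which stands next to C8, the carbon that takes the new bond, and next to B3, the atom that loses one. Each product is an uncharged aminoborane. Its N6 carries the changed group, B3 with its two fluorines, and C8. C8 leads on to C7, which bears a methyl group and a vinyl group made of C1 and C2.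

The geometries come from B3LYP-D3(BJ)/def2-SVP for both levels; the two barriers have the same kind of zero: the reactant at its lowest located minimum; a gap is called only where it is larger than 1.0 kcal/mol; the numbers compared are electronic energies in the gas phase.

At B3LYP-D3(BJ)/def2-SVP the calculation gives 6.6 kcal/mol for the cyclopropyl member and 5.6 kcal/mol for the methyl member; with 1.0 kcal/mol between the two, the barriers are too close to call.

The cyclopropyl member comes to a barrier of 8.1 kcal/mol at B3LYP-D3(BJ)/def2-TZVP, the methyl member to one of 7.0 kcal/mol; the methyl member's is the lower by 1.1 kcal/mol.

From B3LYP-D3(BJ)/def2-SVP to B3LYP-D3(BJ)/def2-TZVP the cyclopropyl member's barrier moves by +1.5 kcal/mol and the methyl member's by +1.4 kcal/mol; taken as the methyl member's barrier less the cyclopropyl member's, the gap is -1.0 kcal/mol at B3LYP-D3(BJ)/def2-SVP and -1.1 kcal/mol at B3LYP-D3(BJ)/def2-TZVP, a move of 0.1 kcal/mol.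

Taking the counted pairs of the class together, 182 pairs of 134 reactions, a barrier's move has a median size of 1.4 kcal/mol, a gap's move one of 0.2 kcal/mol, and eight of ten gaps move by no more than 0.5 kcal/mol; the order that is called at B3LYP-D3(BJ)/def2-SVP, in 117 pairs, stands at B3LYP-D3(BJ)/def2-TZVP in 109, is turned round in none and is too close to call in 8; the class's count takes in this pair too.

As for a further pair of this class, what the gap is at B3LYP-D3(BJ)/def2-SVP serves as the estimate at B3LYP-D3(BJ)/def2-TZVP, and eight of ten stay within 0.5 kcal/mol of that; a single barrier is another matter: its median move, 1.4 kcal/mol, is at least twice the gap's, 0.2 kcal/mol; these numbers leave aside how near either level comes to the truth.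

The gap of this pair moves by 0.1 kcal/mol, which lies within the 0.5 kcal/mol that covers eight cases of ten; too close to call at B3LYP-D3(BJ)/def2-SVP, the pair's order is called at B3LYP-D3(BJ)/def2-TZVP: the methyl member has the lower barrier.

How often such an estimate holds was counted on some computed cases of the class; for further cases it may hold less often.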